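At the reactant end of the path stand two molecules, `C[Si](C)(C)C1=CC=CCC1` and `C#C`. With labels on the reacting atoms, the step as drawn is `C[Si](C)(C)[C:2]1=[CH:6][CH:3]=[CH:5][CH2:7][CH2:10]1.[CH:12]#[CH:8]>>C[Si](C)(C)[c:2]1[cH:6][cH:3][cH:5][cH:7][cH:10]1.[CH2:12]=[CH2:8]`. As drawn, from left to right, this step is a transfer of two hydrogens from a cyclohexadiene to an alkyne, drawn as one step.

The cyclohexadiene ring holds six carbons and carries a trimethylsilyl group on C2. C2 is double-bonded to C6 and C3 to C5, while a single bond joins C6 to C3, so the two ring double bonds are conjugated. C6, C3 and C5 each bear one hydrogen. The remaining ring atoms, C7 and C10, are neighbours: C7 is bonded to C5, C10 is bonded to C2, and each of the two bears two hydrogens. One hydrogen on each is named here after its carbon, H7 on C7 and H10 on C10. The alkyne has a triple bond between C12 and C8, and each of these carbons bears one hydrogen.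

Comparing the two sides of the arrow gives the bookkeeping. H7 leaves C7 and ends on C12; H10 leaves C10 and ends on C8. So two bonds break, H7-C7 and C10-H10, and two form, H7-C12 and H10-C8. On the right-hand side the ring is a benzene ring that still bears the trimethylsilyl group on C2, and C12 and C8 are joined by a double bond. The drawing leaves open how the four changes are spaced along the path and what they cost.

What follows is electronic energy at B3LYP-D3(BJ)/def2-SVP in the gas phase, with each barrier counted from the complex of the two partners, wherever nothing else is named. By bond order is meant the Wiberg bond order in the IAO basis, by charge the IAO charge.

The atoms to watch are H7 on C7, H10 on C10, and the alkyne carbons C12 and C8. 27% into the stretch of the path in which the bonds change, the electronic energy at B3LYP-D3(BJ)/def2-SVP in the gas phase stands at 20.2 kcal/mol above the complex of the two partners; H7-C12 is 1.76 Å long (bond order 0.10), H10-C8 is 1.75 Å long (0.10), H7-C7 is 1.12 Å long (0.83), C10-H10 is 1.12 Å long (0.83).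

Where does the transition state lie? The transition state lies at 49% of the stretch of the path in which the bonds change. How high does it stand? The calculation finds a barrier of 27.0 kcal/mol above the complex of the two partners, in electronic energy at B3LYP-D3(BJ)/def2-SVP in the gas phase. The same saddle point carries a barrier of 36.5 kcal/mol above the complex of the two partners, in electronic energy at ωB97M-V/def2-TZVP//B3LYP-D3(BJ)/def2-SVP in the gas phase. How far have the bond changes come there? Judged by how far the bond changes have come at the transition state, 34% on average (under 40% early, over 60% late), the transition state is early; the per cent of the stretch says where it lies on the way, which is another measure. The path runs in one stage.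

Do the four bonds that form or break change together or one after the other? At the transition state, H7-C12, H10-C8, H7-C7 and C10-H10 are about equally far along. On the side of the alkyne carbons, along the path H7-C12 and H10-C8 change together. On the side of the ring, along the path C10-H10 and H7-C7 change together.

Beyond the saddle point, H7 and H10 remain the atoms to watch, with C7 and C10 on one side of them and C12 and C8 on the other. 74% into the stretch of the path in which the bonds change, the electronic energy at B3LYP-D3(BJ)/def2-SVP in the gas phase stands at 6.1 kcal/mol below the complex of the two partners; H7-C12 is 1.13 Å long (bond order 0.81), H10-C8 is 1.13 Å long (0.80), H7-C7 is 1.64 Å long (0.13), C10-H10 is 1.63 Å long (0.14). From the point at 74% of that stretch the energy has 47.3 kcal/mol yet to fall to the minimum at the product end of the path. The path as a whole has a reaction energy of -53.4 kcal/mol between the minima at the two ends of the path, in electronic energy at B3LYP-D3(BJ)/def2-SVP in the gas phase.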